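`Cl[C:9](=[CH2:7])[CH:3]=[O:5].C1C[CH:6]=[CH:4]O1>>Cl[C:9]1=[CH:3][O:5][C@@H:6]2CCO[C@@H:4]2[CH2:7]1`

`CC[C:9](=[CH2:7])[CH:3]=[O:5].C1C[CH:6]=[CH:4]O1>>CC[C:9]1=[CH:3][O:5][C@@H:6]2CCO[C@@H:4]2[CH2:7]1`

Each of the two reactions drawn here, read from left to right, is a hetero-Diels-Alder reaction of a heterodiene with an alkene.

The chloro member and the ethyl member share one alkene, the dihydrofuran `[CH:6]1=[CH:4]OCC1`, a five-membered ring with one ring oxygen. That oxygen is bonded to C4, and C6 is bonded to a ring methylene. They also share one heterodiene skeleton, the four-atom chain C7, C9, C3, O5 of a propenal, with a terminal methylene at C7 and the aldehyde carbonyl at C3 and O5. Two bonds form in each reaction: C7-C4 and O5-C6. No bond breaks in the drawing. C7-C9 drops to a single bond, C3-O5 drops to a single bond, C4-C6 drops to a single bond, and C9-C3 rises to a double bond. The one group that is changed stands on C9: a chlorine atom in the chloro member, `[CH2:7]=[C:9](Cl)[CH:3]=[O:5]`, and an ethyl group in the ethyl member, `[CH2:7]=[C:9]([CH:3]=[O:5])CC`. C9 takes part in neither new bond; it is an inner carbon of the heterodiene, directly bonded to C7, the end that takes up the new carbon-carbon bond. The products, `Cl[C:9]1=[CH:3][O:5][C@@H:6]2CCO[C@@H:4]2[CH2:7]1` and `CC[C:9]1=[CH:3][O:5][C@@H:6]2CCO[C@@H:4]2[CH2:7]1`, each hold a six-membered ring of C9, C3, O5, C6, C4 and C7, fused at C4-C6 to the five-membered ring, with the changed group still on C9.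

No structure is optimised anew for either level: the geometries are those of B3LYP-D3(BJ)/def2-SVP; which barrier is the lower is said only for gaps over 1.0 kcal/mol; the numbers compared are electronic energies in the gas phase; for either member a barrier is the height above the separated molecules.

At M06-2X/def2-TZVP one finds a barrier of 23.6 kcal/mol for the chloro member and of 28.2 kcal/mol for the ethyl member; the gap is 4.6 kcal/mol, and the lower barrier is the chloro member's.

At ωB97M-V/def2-TZVP the barrier is 24.2 kcal/mol for the chloro member and 28.4 kcal/mol for the ethyl member: the two lie 4.2 kcal/mol apart, and the chloro member has the lower barrier.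

Going from M06-2X/def2-TZVP to ωB97M-V/def2-TZVP, the barrier of the chloro member moves by +0.6 kcal/mol, that of the ethyl member by +0.2 kcal/mol; the gap, the ethyl member's barrier less the chloro member's, goes from +4.6 kcal/mol to +4.2 kcal/mol: a move of 0.4 kcal/mol.

Among 112 counted pairs that 141 reactions of the class form, the median size of a barrier's move is 0.4 kcal/mol, that of a gap's move 0.3 kcal/mol; 0.4 kcal/mol or less is the move of eight gaps in ten; counted over the 69 pairs whose gap is called at M06-2X/def2-TZVP: the same order at ωB97M-V/def2-TZVP in 66, the other order in none, too close to call in 3; the count takes in this pair too.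

With a further pair of the class in view, the gap at M06-2X/def2-TZVP carries over to ωB97M-V/def2-TZVP as it is, within 0.4 kcal/mol in eight cases of ten; a barrier by itself moves by 0.4 kcal/mol in the median, more than a gap (0.3 kcal/mol) but less than twice as far; how true either level is lies outside these numbers.

Here the gap moves by 0.4 kcal/mol, which is within the allowance of 0.4 kcal/mol; the chloro member has the lower barrier at M06-2X/def2-TZVP and at ωB97M-V/def2-TZVP alike: the order holds.

How often such an estimate holds was counted on some computed cases of the class; for further cases it may hold less often.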